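What exactly happens in `COc1ccc([N:2]([SiH3:4])[C:1](C)=[O:9])cc1>>COc1ccc(/[N:2]=[C:1](\C)[O:9][SiH3:4])cc1`, and how far does its barrier depend on the kind of calculation?

Start with the bonds that have to be made and broken: Si4-O9 forms and Si4-N2 breaks. The step drawn here, read from left to right, is a 1,3-shift of a silyl group from nitrogen to oxygen.

Now read the reactant atom by atom. It is an amide, and neither it nor the product carries a formal charge. N2 has three neighbours: the silyl group, the carbonyl carbon C1 and a benzene ring. That ring is six-membered and bears a methoxy group on the carbon opposite the one attached to N2. The ring and the methoxy group are drawn unchanged on both sides of the arrow. C1 bears a methyl group as well as N2 and O9. O9 is joined to C1 by a double bond and has no other neighbour. Si4 bears three hydrogens, and N2 is its fourth neighbour. The atoms N2, C1 and O9 form the chain along which the silyl group passes from one end to the other.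

The bonds within that chain change as well. N2-C1, a single bond in the reactant, rises to a double bond, and C1-O9 drops to a single bond. The product is a silyl imidate. Its new features are the double bond from N2 to C1 and the bond from O9 to Si4. N2 now has two neighbours, the ring and C1, while C1 keeps its methyl group and O9 bears the silyl group.

Both barriers are electronic energies in the gas phase, counted from the reactant at its lowest located minimum, on geometries from B3LYP-D3(BJ)/def2-SVP. -0.4 kcal/mol: by so much this step's barrier moves from M06-2X/def2-TZVP, 11.6 kcal/mol, to ωB97M-V/def2-TZVP, 11.2 kcal/mol. For that change the class's median is -1.3 kcal/mol over 137 steps computed alike; eight of ten lie between -1.7 kcal/mol and -0.6 kcal/mol; this step lies over the upper end of that span. A next step of this class computed alike: its barrier at M06-2X/def2-TZVP plus the class's median, give or take 0.7 kcal/mol, is what to expect at ωB97M-V/def2-TZVP: it held in eight of ten or more of these steps. For this step the sum is 10.3 kcal/mol and the barrier at ωB97M-V/def2-TZVP 11.2 kcal/mol: 0.9 kcal/mol apart, outside the allowance; with nothing added the two barriers lie 0.4 kcal/mol apart; this step is itself among the 137 steps counted.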